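`[CH:1]#[N+:2][S-:4].CCO[CH:9]=[C:7](C)C>>CCO[C@@H:9]1[S:4][N:2]=[CH:1][C:7]1(C)C`

`[CH:1]#[N+:2][S-:4].C[C:7](C)=[CH:9]C=O>>C[C:7]1(C)[CH:1]=[N:2][S:4][C@@H:9]1C=O`

Each of the two reactions drawn here, read from left to right, is a 1,3-dipolar cycloaddition of a nitrile sulfide to an alkene.

In both reactions the nitrile sulfide is the same molecule, `[CH:1]#[N+:2][S-:4]`: C1 carries one hydrogen and is triple-bonded to N2, and N2 is bonded to S4, with a formal positive charge on N2 and a formal negative charge on S4. The alkene partner keeps one frame in both: a carbon-carbon double bond, C7-C9, with two methyl groups on C7 and one hydrogen on C9. Two bonds form, C1-C7 and S4-C9, and no bond breaks as drawn. C7-C9 drops to a single bond, and C1-N2, triple in the nitrile sulfide, is drawn double in the product. The one group that changes sits on C9, an atom that gains a bond to S4. In the ethoxy member it is an ethoxy group, attached to C9 through its oxygen. In the formyl member it is a formyl group, attached to C9 through its carbon. Each product holds a five-membered ring of one sulfur, one nitrogen and three carbons. The ring runs C1, N2, S4, C9, C7, with the two methyl groups on C7 and the ethoxy or formyl group on C9.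

All barriers here are electronic energies in the gas phase; for either member a barrier is the height above the separated molecules; one set of geometries, from B3LYP-D3(BJ)/def2-SVP, serves both levels; at 1.0 kcal/mol or less a gap counts as too close to call.

The ethoxy member comes to a barrier of 2.2 kcal/mol at B3LYP-D3(BJ)/def2-SVP, the formyl member to one of 4.2 kcal/mol: the two lie 2.0 kcal/mol apart, and the ethoxy member has the lower barrier.

For the ethoxy member the barrier at ωB97M-V/def2-TZVP is 8.0 kcal/mol, for the formyl member it is 9.2 kcal/mol, a gap of 1.2 kcal/mol with the ethoxy member as the lower.

Going from B3LYP-D3(BJ)/def2-SVP to ωB97M-V/def2-TZVP, the barrier of the ethoxy member moves by +5.8 kcal/mol, that of the formyl member by +5.0 kcal/mol; the formyl member's barrier less the ethoxy member's makes a gap of +2.0 kcal/mol before the change and of +1.2 kcal/mol after, a move of 0.8 kcal/mol.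

Taking the counted pairs of the class together, 522 pairs of 364 reactions, by size, the median move is 5.1 kcal/mol for a barrier and 0.4 kcal/mol for a gap, and eight gaps of ten move by 0.8 kcal/mol or less; among the 284 pairs with a called gap at B3LYP-D3(BJ)/def2-SVP the order is the same at ωB97M-V/def2-TZVP for 243, the other way round for none and too close to call for 41; this pair is among those counted.

With a further pair of the class in view, the gap at ωB97M-V/def2-TZVP is estimated as the gap at B3LYP-D3(BJ)/def2-SVP, plus or minus 0.8 kcal/mol in eight cases of ten; a single barrier is another matter: its median move, 5.1 kcal/mol, is at least twice the gap's, 0.4 kcal/mol; how true either level is lies outside these numbers.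

This pair's own move of the gap, 0.8 kcal/mol, lies within the 0.8 kcal/mol of eight in ten; and the order stands: the lower barrier is the ethoxy member's at B3LYP-D3(BJ)/def2-SVP and at ωB97M-V/def2-TZVP.

How often such an estimate holds was counted on some computed cases of the class; for further cases it may hold less often.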